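Notes to self on the step `C[C:5]([CH:7]=[CH2:1])=[CH2:3].CO/[CH:9]=[CH:8]/[N+](=O)[O-]>>CO[C@@H:9]1[CH2:1][CH:7]=[C:5](C)[CH2:3][C@H:8]1[N+](=O)[O-]`. Start with what sits where. In the diene `C[C:5]([CH:7]=[CH2:1])=[CH2:3]` the methyl group is on C5, an inner carbon; C7 carries only hydrogen, and the two ends C1 and C3 are plain methylene groups. In the alkene `CO/[CH:9]=[CH:8]/[N+](=O)[O-]` the methoxy group is on C9 and the nitro group on C8, on opposite sides of the double bond as drawn.

Bond bookkeeping from the drawings. C1-C9 forms and C3-C8 forms, so the methylene end next to the unsubstituted C7 goes to the methoxy carbon, and the methylene end next to the methyl-bearing C5 goes to the nitro carbon. C1-C7 drops to a single bond, C5-C3 drops to a single bond, C9-C8 drops to a single bond, and C7-C5 rises to a double bond. The product `CO[C@@H]1CC=C(C)C[C@H]1[N+](=O)[O-]` is a cyclohexene with methoxy and nitro groups on neighbouring carbons. At the saddle point the reacting atoms form a ring of six, and the approach is exo.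

All geometries, meaning the saddle point and the minima on both sides, were optimised at B3LYP-D3(BJ)/def2-SVP in the gas phase; every other level is a single point on those geometries. Convention for these notes: unless something else is named, an energy here is an electronic energy at B3LYP-D3(BJ)/def2-SVP in the gas phase, and a barrier is counted from the separated molecules.

Questions to keep in view. How high is the barrier at the geometry's own level? What does the same saddle point give at the other two levels, and by how much does each number differ from the first?

For the climb, the barrier in electronic energy above the separated molecules in the gas phase, always with the saddle point and the minima on both sides as optimised at B3LYP-D3(BJ)/def2-SVP, comes to 16.4 kcal/mol at B3LYP-D3(BJ)/def2-SVP, 21.0 kcal/mol at B3LYP-D3(BJ)/def2-TZVP and 22.5 kcal/mol at M06-2X/def2-TZVP. The overall change at the geometry's own level comes out as a -43.8 kcal/mol reaction energy in electronic energy between the separate, relaxed molecules of the two sides at B3LYP-D3(BJ)/def2-SVP in the gas phase.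

Now one level at a time, beginning with a change of basis set alone: going from B3LYP-D3(BJ)/def2-SVP to B3LYP-D3(BJ)/def2-TZVP//B3LYP-D3(BJ)/def2-SVP, in electronic energy in the gas phase, raises the barrier, counted from the separated molecules, by 4.6 kcal/mol. The overall change that goes with it is a -36.4 kcal/mol reaction energy in electronic energy between the separate, relaxed molecules of the two sides at B3LYP-D3(BJ)/def2-TZVP//B3LYP-D3(BJ)/def2-SVP in the gas phase.

Then the remaining level: going from B3LYP-D3(BJ)/def2-SVP to M06-2X/def2-TZVP//B3LYP-D3(BJ)/def2-SVP, in electronic energy in the gas phase, raises the barrier, counted from the separated molecules, by 6.1 kcal/mol. On the same geometries the calculation gives a -43.5 kcal/mol reaction energy in electronic energy between the separate, relaxed molecules of the two sides at M06-2X/def2-TZVP//B3LYP-D3(BJ)/def2-SVP in the gas phase.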